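`CC(C)N[CH2:5][C:9]#[N:6]`

The bond to be made is C5-N6 and the bond to be broken is C5-C9, in the step `CC(C)N[CH2:5][C:9]#[N:6]>>CC(C)N[CH2:5][N+:6]#[C-:9]`. The steps of one class all share one pattern of changing bonds between the same elements; in this step a carbon-nitrogen bond forms and a carbon-carbon bond breaks; the members are steps that start from one molecule, taken from two public data sets and computed anew. Membership goes by the changing bonds and by which of them share an atom, not by what else the molecule bears; the largest member has 10 non-hydrogen atoms. In the reactant, an isopropyl group stands on a secondary amine nitrogen, and this nitrogen, which also bears one hydrogen, is joined to the methylene carbon C5. C5 bears two hydrogens and the cyano group, attached through C9. C9 carries no hydrogen and is tied by a triple bond to N6, the terminal atom of the nitrile, and neither atom has a formal charge. The two changing bonds meet at C5, and the atoms at their far ends, C9 and N6, are bonded to each other in the reactant. C5-C9 is lost, and the partner of C5 in the cyano unit passes from carbon to nitrogen. The product is an isocyanide: the new C5-N6 bond attaches the methylene carbon to N6, which now bears a formal positive charge and a triple bond to C9. C9 is now the terminal atom, bound to N6 alone, with a formal negative charge. Barriers from the minimum at the reactant end of the path, in electronic energy, in the gas phase, on geometries optimised at B3LYP-D3(BJ)/def2-SVP. -0.8 kcal/mol: by so much this step's barrier moves from B3LYP/def2-SVP, 46.5 kcal/mol, to B3LYP-D3(BJ)/def2-SVP, 45.7 kcal/mol. Eight of ten of the 297 steps of its class computed alike show a move between -1.0 kcal/mol and +0.4 kcal/mol, with a median of -0.3 kcal/mol: this step lies inside that span. A small median move, -0.3 kcal/mol: the allowance is what to mind; for a next step of this class computed alike, add the class's median to its barrier at B3LYP/def2-SVP and allow 0.7 kcal/mol either way for the barrier at B3LYP-D3(BJ)/def2-SVP: eight of ten or more of the counted steps lay inside. 0.8 kcal/mol is this step's miss with nothing added, 0.5 kcal/mol its miss with the median added (46.5 kcal/mol gives 46.2 kcal/mol, against 45.7 kcal/mol at B3LYP-D3(BJ)/def2-SVP); the second is within the allowance. This step is one of the 297 steps counted.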